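In `C/[CH:1]=[N:4]\C[C@@H:6](C)[O:7]O>>C[C@@H:1]([N:4]1C[C@H:6]1C)[O:7]O`, which bonds have to be made and broken?

Sorted by what happens to the bonds, this step stands with steps that start from one molecule, from a public data set, recomputed at one level, in which likewise a carbon-nitrogen bond forms, a carbon-oxygen bond forms, a carbon-oxygen bond breaks and a carbon-nitrogen double bond becomes a single bond. For the class it counts which bonds change and which of them share an atom, nothing else in the molecule; no member has more than 9 non-hydrogen atoms.

Let us read the reactant along its chain. It is an imine and a hydroperoxide in one molecule. C1 carries a methyl group and a hydrogen, and a double bond joins it to N4. N4 carries a methylene group, and that methylene group is joined to C6. C6 is a stereocentre with a methyl group, a hydrogen and O7 on it, and O7 is the inner oxygen of the hydroperoxy group. Two bonds form here: C6-N4 and C1-O7. One bond breaks: C6-O7. C1-N4 drops to a single bond. At the saddle point, C1, N4, C6 and O7 are the reacting atoms of a ring of four atoms.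

The product is an aziridine, a three-membered ring of N4, the methylene carbon and C6. C6 now bears N4 in place of O7, beside its methyl group and hydrogen. N4 has three single bonds, two in the ring and one to C1. C1 is now a stereocentre as drawn, with a methyl group, a hydrogen, N4 and the hydroperoxy group on it.

One level throughout, B3LYP-D3(BJ)/def2-SVP, gas phase, geometries and harmonic frequencies included; in this class one molecule passes through the saddle point; each barrier is taken from the minimum at the reactant end of the path. Vibrations keep half a quantum each even at absolute zero: the zero-point energy; its change on the way to the saddle point goes into the barrier. This step's barrier is 68.6 kcal/mol in electronic energy and 66.4 kcal/mol with zero-point energy: a correction of -2.2 kcal/mol. 64 steps counted for the class: a median correction of -2.2 kcal/mol, four in five between -3.2 kcal/mol and -1.3 kcal/mol; this step's correction lies inside that range. A margin of 1.0 kcal/mol around the electronic barrier less 2.2 kcal/mol took in at least four in five of these steps: keep it for a further step. Applied here the rule yields 66.4 kcal/mol, the calculation 66.4 kcal/mol; that leaves 0.0 kcal/mol, which is inside the margin.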